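Which bonds does this step make between its two molecules, and what stands on the atoms that take part? The step as drawn is `C/[N:4]=[N+:2](\C)[N-:1]C1CC1.C[C:3]#[C:5]Br>>C[N:4]1[N:2](C)[N:1](C2CC2)[C:5](Br)=[C:3]1C`. As drawn, from left to right, this step is a 1,3-dipolar cycloaddition of an azimine to an alkyne. In the azimine, a chain of three nitrogens, N4 carries a methyl group and is joined by a double bond to N2, which carries another methyl group and the formal positive charge. N1, at the other end of the chain, carries a cyclopropyl group and the formal negative charge. In the alkyne, C3 carries a methyl group, C5 carries a bromine atom, and the two carbons share a triple bond. The product is one neutral molecule, a five-membered ring of three nitrogens and two carbons. Two bonds form and none breaks. The new bond N4-C3 joins the methyl-bearing nitrogen to the methyl-bearing carbon, and the new bond N1-C5 joins the cyclopropyl-bearing nitrogen to the bromine-bearing carbon. N4-N2 drops to a single bond, and C3-C5 drops to a double bond. Both formal charges are gone on the product side, where each of the three nitrogens has three single bonds. The energies are electronic, in the gas phase; reaction energies are differences between the separate, relaxed molecules of the two sides; the two levels differ in how the energy is computed, not in the structures: the geometries are those of B3LYP-D3(BJ)/def2-SVP. The reaction energy of this step is -49.6 kcal/mol at B3LYP/def2-SVP, -59.8 kcal/mol at B3LYP-D3(BJ)/def2-SVP: a shift of -10.2 kcal/mol. In this class, with 413 steps counted, the shift has a median of -8.1 kcal/mol, eight of ten from -9.8 kcal/mol to -6.8 kcal/mol; this step, one of those counted, lies under that span. As to a further step of the class, the estimate of the reaction energy at B3LYP-D3(BJ)/def2-SVP is the value at B3LYP/def2-SVP less 8.1 kcal/mol, with a margin of 1.7 kcal/mol, as far as that span reaches from the median; the margin is on the shift between the two levels alone, not on how accurate either level is. This step by the rule: -49.6 kcal/mol less 8.1 kcal/mol comes to -57.7 kcal/mol; the value computed at B3LYP-D3(BJ)/def2-SVP is -59.8 kcal/mol; the two values lie 2.1 kcal/mol apart, outside the margin.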